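The bonds to make and break carry their atom labels in `C[CH2:9][OH:7].CC(C)(F)[CH:5]=[O:2]>>C[CH:9]=[O:7].CC(C)(F)[CH2:5][OH:2]`. As drawn, from left to right, this step is an uncatalysed transfer of two hydrogens from an alcohol to a carbonyl group. H9-C5 and H7-O2 have to form, while H9-C9 and O7-H7 have to break. The alcohol is ethanol: C9 bears a methyl group, H9, a further hydrogen and O7, and O7 bears H7. The carbonyl partner is an aldehyde: C5 is double-bonded to O2 and carries one hydrogen of its own, and the carbon next to C5 bears a fluorine and two methyl groups. H9 passes from C9 to C5, and H7 passes from O7 to O2. C9-O7 rises to a double bond, which gives acetaldehyde. C5-O2 drops to a single bond, which gives the fluorinated alcohol. A solvent model enters by single points alone, on the geometries optimised in the gas phase; the zero of every barrier is the separated molecules; every barrier here is an electronic energy at B3LYP-D3(BJ)/def2-SVP. This step's barrier stands at 18.0 kcal/mol in a conductor-like polarizable continuum model of acetonitrile and at 17.1 kcal/mol in the SMD (solvation model based on density) continuum model of acetonitrile, and the shift is -0.9 kcal/mol. Across the 249 steps counted in this class, the median shift of the barrier is -0.8 kcal/mol; eight of ten lie between -1.0 kcal/mol and -0.5 kcal/mol; this step belongs to those counted and lies within that span. Turning to a further step of this class, the estimate of the barrier in the SMD model of acetonitrile is the value in the conductor-like model of acetonitrile less 0.8 kcal/mol, plus or minus 0.3 kcal/mol (so far does the span reach from its median); that margin is on the change of model alone. For the step at hand, 18.0 kcal/mol less 0.8 kcal/mol gives 17.2 kcal/mol; the calculation in the SMD model of acetonitrile gives 17.1 kcal/mol; the gap, 0.1 kcal/mol, lies inside the margin; without the 0.8 kcal/mol of the rule the gap is 0.9 kcal/mol. On the same geometries the more reliable ωB97M-V/def2-TZVP puts this step's gas-phase barrier 9.2 kcal/mol higher than B3LYP-D3(BJ)/def2-SVP does.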